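Look at the reaction on the board, `Clc1ccccc1[C@H:4]1[CH:7]=[CH:1][CH2:5]1>>Clc1ccccc1/[CH:4]=[CH:7]\[CH:1]=[CH2:5]`, and start with what sits on each carbon. C4 carries one hydrogen and the chlorophenyl group, whose chlorine stands on the benzene carbon next to the one joined to C4. C5 is a plain methylene carbon with two hydrogens. C7 and C1 carry one hydrogen each and share the double bond. And the reactant as a whole? It is a four-membered carbon ring holding one double bond, with a benzene ring attached as a substituent. C4 has C7 on one side and C5 on the other, so the chlorophenyl group stands right beside both ring bonds of that carbon.

Now compare the two ends of the arrow. How many molecules do you see? One on the left and one on the right, with the same atoms in each, so this is an isomerisation. What has become of the ring? On the right you find an open chain running C4, C7, C1, C5, so the link that closed the ring has to be cut: C4-C5 breaks. Which electrons are on the move? You have two pairs to follow, the pair of the breaking bond and the second pair of the ring double bond. Push them round the ring and you can write the rest yourself: C4-C7 rises to a double bond, C1-C5 rises to a double bond, and C7-C1 drops to a single bond. Neither side bears a formal charge. C4 is a stereocentre as drawn on the left; on the right that stereocentre is gone, and the benzene ring and C1 are drawn cis across C4-C7. C5 ends up as the terminal methylene of the diene.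

So how high is the pass between these two structures?

Each number in a solvent rests on single points at the gas-phase geometries, in electronic energy at B3LYP-D3(BJ)/def2-SVP, and is set against the gas phase; the barrier is counted from the minimum at the reactant end of the path; up to 0.5 kcal/mol counts as about the same. The calculation finds a barrier of 35.3 kcal/mol in the gas phase. In the conductor-like model acetonitrile leaves the barrier unchanged to the tenth of a kcal/mol and toluene leaves it unchanged to the tenth of a kcal/mol: both count as about the same as in the gas phase. In SMD acetonitrile raises the barrier by 0.5 kcal/mol and toluene raises it by 0.6 kcal/mol: the first counts as about the same as in the gas phase. Between the conductor-like model and SMD the barrier differs most for toluene: by 0.6 kcal/mol, SMD's being the higher. The chlorine stays on its benzene ring on both sides of the arrow. By charge is meant the IAO charge. The labelled atoms are the carbons of the drawn ring: C4 with the chlorophenyl group, C5 the methylene carbon, and C7 and C1 the pair sharing the double bond; at them C4-C5 breaks, C4-C7 rises to a double bond, C1-C5 rises to a double bond and C7-C1 drops to a single bond. At the transition state the labelled atoms bear about as much charge, signs aside, as at the reactant end of the path. In every 100 steps computed alike whose labelled atoms bear about as much charge, signs aside, at the transition state, acetonitrile in the conductor-like model lowers the barrier in 51, raises it in 16 and leaves it about the same in 33: this step belongs to the 33 with about the same barrier; in SMD acetonitrile leaves this step's barrier about the same.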